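The bonds to be made and broken are named by the atom labels of the reaction `O1[CH2:1][CH:8]1[OH:6].C[CH:2]=[O:3]>>C[CH:2]([OH:3])[CH2:1]O[CH:8]=[O:6]`. In this step, as in every member of its class, a carbon-carbon bond forms, a hydrogen-oxygen bond forms, a carbon-carbon bond breaks, a hydrogen-oxygen bond breaks, a carbon-oxygen single bond becomes a double bond and a carbon-oxygen double bond becomes a single bond; the members are steps that start from two molecules, all from a public data set and recomputed here. In the steps of one class the same bonds change and the same ones share an atom; the members have at most 10 non-hydrogen atoms. C1-C2 and H6-O3 are the two bonds that form; C8-C1 and O6-H6 are the two that break. The molecule `[OH:6][CH:8]1[CH2:1]O1` is an oxirane, a three-membered ring of C1, C8 and an unlabelled oxygen. C1 is the ring's methylene carbon, and C8 bears one hydrogen and the hydroxyl group O6-H6. The aldehyde `C[CH:2]=[O:3]` is acetaldehyde: its carbonyl carbon C2 bears a methyl group and one hydrogen and is doubly bonded to O3. Loss of C8-C1 opens the oxirane ring. C8-O6 rises to a double bond, and C2-O3 drops to a single bond. At the saddle point the reacting atoms C1, C2, O3, H6, O6 and C8 form a ring of six atoms. In the product `C[CH:2]([OH:3])[CH2:1]O[CH:8]=[O:6]`, an open-chain formate ester, C2 bears the methyl group, one hydrogen, the new hydroxyl group H6-O3 and the methylene carbon C1, while C8 is the formyl carbon, joined through the former ring oxygen to C1 and doubly bonded to O6. Both barriers are electronic energies in the gas phase, counted from the separated molecules, on geometries from B3LYP-D3(BJ)/def2-SVP. At B3LYP/def2-SVP this step's barrier is 30.5 kcal/mol, at B3LYP-D3(BJ)/def2-SVP 25.0 kcal/mol: a move by -5.5 kcal/mol. Its class, 119 steps computed alike, has a median of -6.4 kcal/mol for that change, with eight of ten from -8.1 kcal/mol to -5.0 kcal/mol: this step lies inside that span. The barrier at B3LYP-D3(BJ)/def2-SVP of a next step computed alike is estimated by its barrier at B3LYP/def2-SVP with the class's median added, give or take 1.7 kcal/mol: of the steps counted, eight of ten or more bear that out. With nothing added this step's barrier at B3LYP/def2-SVP lies 5.5 kcal/mol from the one at B3LYP-D3(BJ)/def2-SVP; the class's median brings it to 24.1 kcal/mol, which is 0.9 kcal/mol off: within the allowance. This step belongs to the 119 steps counted.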